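`C[c:1]1[n:8][cH:4][c:9](N)[nH:6]1`

What has to happen to the bonds? C1-C4 forms and N6-C1 breaks. That is read off the two structures: the reactant `C[c:1]1[n:8][cH:4][c:9](N)[nH:6]1` is a five-membered ring in which C1 carries a methyl group and is joined to both N8 and N6, while C9 carries the amino group and lies between C4 and N6. In the product `[H]/[N:6]=[C:9](\N)[CH:4]1[N:8]=[C:1]1C` the atoms C1, C4 and N8 make a three-membered ring, and C9 hangs on C4 outside it, still bonded to N6 and to the amino group. As drawn, N6-C9 rises to a double bond in the product. The hydrogen on N6 stays where it is.

So much for the drawing. What has to be known next is the cost. How high is the saddle point between these two minima, and how does the product minimum lie against the reactant minimum? A number of that kind means nothing until its convention is fixed. Here energies are given in electronic energy at B3LYP-D3(BJ)/def2-SVP in the gas phase, unless something else is named, and a barrier is counted from the minimum at the reactant end of the path.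

At the level where the geometries were optimised, the step has a barrier in electronic energy above the minimum at the reactant end of the path at B3LYP-D3(BJ)/def2-SVP in the gas phase that comes to 93.2 kcal/mol. For the two ends of the path the same calculation yields a reaction energy of 44.8 kcal/mol in electronic energy between the minima at the two ends of the path at B3LYP-D3(BJ)/def2-SVP in the gas phase.

A sceptic then asks what belongs to the step and what to the level. What does the dispersion term contribute? Single points with that term left out return a barrier in electronic energy above the minimum at the reactant end of the path at B3LYP/def2-SVP//B3LYP-D3(BJ)/def2-SVP in the gas phase that comes to 93.3 kcal/mol. As for the difference, at B3LYP-D3(BJ)/def2-SVP, in electronic energy, the D3(BJ) dispersion term moves the barrier, counted from the minimum at the reactant end of the path, by 0.1 kcal/mol, which counts as about the same. The reaction energy has its counterpart there too, a reaction energy of 44.5 kcal/mol in electronic energy between the minima at the two ends of the path at B3LYP/def2-SVP//B3LYP-D3(BJ)/def2-SVP in the gas phase.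

And with another level, on the same optimised structures? The step then shows a barrier in electronic energy above the minimum at the reactant end of the path at M06-2X/def2-TZVP//B3LYP-D3(BJ)/def2-SVP in the gas phase that comes to 91.8 kcal/mol. Beside it stands a reaction energy of 41.0 kcal/mol in electronic energy between the minima at the two ends of the path at M06-2X/def2-TZVP//B3LYP-D3(BJ)/def2-SVP in the gas phase. How does that barrier compare with the one at the geometry's own level? The computed answer is that going from B3LYP-D3(BJ)/def2-SVP to M06-2X/def2-TZVP//B3LYP-D3(BJ)/def2-SVP, in electronic energy in the gas phase, lowers the barrier, counted from the minimum at the reactant end of the path, by 1.4 kcal/mol.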